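A: The forecaster thought of the tert-butyl carbamate group on seeing this drawing. Here it is: `[O:1]([C:4]([CH3:6])(C)C)[C:2](N[C@@H](C)[C@@H]1CCN(C1)c1c(F)c2c(cc1F)c(=O)c(C(=O)O)cn2C1CC1)=[O:9]>>O=C(c1c(=O)c2c(n(C3CC3)c1)c(c(N1CC[C@@H]([C@@H](N[C:2](=[O:1])[OH:9])C)C1)c(F)c2)F)O.C[C:4](=[CH2:6])C`. In kind, the step is a loss of isobutene from a tert-butyl carbamate.

B: Which bonds must change?

A: As drawn, O9-H6 forms, while O1-C4 and C6-H6 break.

B: How did the forecaster reach a height for the barrier?

A: The forecaster reasoned that the tertiary carbon C4 would carry positive charge very well. It expected a polar transition state with a cation-like fragment beside a carbamate-like anion. The forecaster pictured O9 reaching back for H6 inside a tight ion pair.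

B: What did it make of the nitrogen?

A: The forecaster argued that the nitrogen lone pair would make O9 more basic than in a simple ester. It concluded that the barrier should sit slightly below that of a tert-butyl ester.

B: And the rest of the molecule, with the charge separation in the gas phase?

A: The forecaster judged the distant quinolone core and the fluorines to play a slight part. It reasoned that charge separation in the gas phase would keep the barrier from coming down.

B: What about H6 itself?

A: The forecaster reasoned that the cation-like methyl group would be strongly acidified and that O9 would be a good base. It expected the heavy-atom cleavage to dominate, and it expected H6 to sit somewhat closer to C6 than to O9.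

B: So how large is the barrier?

A: Both geometries and energies rest on a neural network potential, OrbMol v2. The potential approximates ωB97M-V in def2-TZVPD. The electronic energies were corrected by a small network taught on like steps at the potential's target DFT level. Values are gas-phase electronic energy, measured from the starting minimum. The computation gives a 43.2 kcal/mol barrier. The blind guess of 39.0 kcal/mol for the barrier came out 4.2 kcal/mol too low. A single starting conformer stands behind the barrier.

B: And the energy between the two sides?

A: The step carries a 13.6 kcal/mol reaction energy between the two end minima, the products staying together as one complex.

B: Now the carbon-oxygen bond that breaks.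

A: The optimised structures give O1-C4 at 1.46 Å at the path's start and O1-C4 at 2.19 Å at the transition state.

B: How far have the bonds changed?

A: Wiberg bond orders come from GFN2-xTB. The computed values include an O1-C4 bond order of 0.20 in the transition state and a C4-C6 bond order of 1.37. Next come a C2-O9 bond order of 1.32 and a C2-O1 bond order of 1.43. Then come a C6-H6 bond order of 0.53 and an O9-H6 bond order of 0.30.

B: What are the lengths around H6, on the carbon side?

A: The computation gives C6-H6 at 1.09 Å in the path's first minimum and C6-H6 at 1.27 Å in the transition state. The guess of 1.27 Å for C6-H6 came out right to the printed digit.

B: And on the oxygen side?

A: Here the computed structures give O9-H6 of length 0.98 Å at the path's end and O9-H6 at 1.38 Å at the saddle point. The guess of 1.36 Å for O9-H6 was 0.02 Å too short. Zero-point energy is missing from the electronic energies, while a hydrogen moves in this step.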